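Student: How high is the barrier for this step, and what does its transition state look like? `CC[C:4](=O)[O:8]/[C:5](C)=[N:1]/c1ccccc1Cl>>CC[C:4](=O)[N:1](c1ccccc1Cl)[C:5](C)=[O:8]`

Tutor: The forecaster's first thought on seeing these structures was that C4 would travel from O8 to N1 in one motion. The forecaster pictured C4 bridging both atoms in a ring of N1, C5, O8 and C4.

The step drawn here, read from left to right, is a Mumm rearrangement.

Read the left side with me. O8 is joined to C4, the carbonyl carbon of the propanoyl group, and to C5. C5 carries a methyl group and is double-bonded to N1, and N1 carries the ortho-chlorophenyl ring. On the right side N1 holds three groups: the propanoyl group, an acetyl group and that same aryl ring. So N1-C4 forms and O8-C4 breaks. C5-O8 rises to a double bond, and C5-N1 drops to a single bond.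

The forecaster reasoned that the lone pair on N1 would attack C4 as the bond from C4 to O8 lengthened. The double bond at C5 would shift from N1 to O8 and leave an acetyl group on N1.

For the barrier, the forecaster argued that the ring would enforce poor attack angles and that this would be the main cost. The forecaster thought the ortho chlorine would lower the nucleophilicity of N1 somewhat. Against that, the forecaster reasoned that O8 would be a decent leaving group. It also expected a product with two carbonyls on one nitrogen to be considerably more stable and to give a strong pull. The forecaster concluded from this balance what the barrier should be.

On geometry, the forecaster thought the favourable energy of the step would pull the transition state toward the reactant side. It reasoned that the tight ring would still force both partial bonds to be engaged. The forecaster expected C4 to sit nearly midway between N1 and O8. It concluded that the transition state would be central.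

Now the computed structures. Take the bond that must break. The reactant has an O8-C4 distance of 1.41 Å at the reactant end of the path. The optimised saddle point has an O8-C4 distance of 1.81 Å at the transition state, and on this distance the forecast of 1.70 Å for O8-C4 came out 0.11 Å too short, which counts as a hit.

On the nitrogen side the same structure has an N1-C4 distance of 1.91 Å. The forecast of 1.95 Å for N1-C4 came out 0.04 Å too long, which counts as a hit. Next comes an N1-C4 distance of 1.43 Å at the product end of the path.

Distances are one view of the bonds, and electrons are another. The bond orders are of Wiberg's kind, in the IAO basis and the charges are IAO charges, at B3LYP-D3(BJ)/def2-SVP. At the saddle point the calculation has an N1-C4 bond order of 0.40 at the transition state and an O8-C4 bond order of 0.43. Around C5 it has a C5-O8 bond order of 1.35 and a C5-N1 bond order of 1.47.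

How far have the two main bonds come? N1-C4 has made 38% of its change in bond order, and O8-C4 has made 53% of its change in bond order. On average the two forming and breaking bonds stand at 45% of their change in bond order, and the pair shows a synchronicity of 0.83 at the transition state. The blind forecast that the transition state would be central holds: the transition state is central.

Now the charges, each at two points on the path. O8 carries -0.33 e on O8 at the reactant end of the path and then -0.43 e on O8 at the transition state. N1 carries -0.33 e on N1 at the reactant end of the path and then -0.30 e on N1 at the transition state. C4 carries 0.54 e on C4 at the reactant end of the path and then 0.50 e on C4 at the transition state.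

That brings us to the energies, and here is their setting: the setting, unless another is named: free energy (low modes after Grimme, 1 atm), M06-2X/def2-TZVP//B3LYP-D3(BJ)/def2-SVP, the gas phase, with a barrier measured from the minimum at the reactant end of the path. The balance of the whole step is a -11.3 kcal/mol reaction energy between the minima at the two ends of the path, in free energy (low modes after Grimme, 1 atm) at M06-2X/def2-TZVP//B3LYP-D3(BJ)/def2-SVP in the gas phase.

What of a medium around the molecule? At B3LYP-D3(BJ)/def2-SVP, in electronic energy, the SMD (solvation model based on density) continuum model of acetonitrile in place of the gas phase moves the barrier, counted from the reactant at its lowest located minimum, by 0.7 kcal/mol: the two values count as about the same. And at B3LYP-D3(BJ)/def2-SVP, in electronic energy, the SMD (solvation model based on density) continuum model of toluene in place of the gas phase moves the barrier, counted from the reactant at its lowest located minimum, by 0.7 kcal/mol: the two values count as about the same.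

Now your first question, the height of the climb. Level after level on the same structures (the saddle point and the minima on both sides, from B3LYP-D3(BJ)/def2-SVP), the barrier in free energy (low modes after Grimme, 1 atm) above the minimum at the reactant end of the path in the gas phase reads 15.9 kcal/mol at B3LYP-D3(BJ)/def2-SVP, 16.7 kcal/mol at B3LYP/6-31G(d), 15.4 kcal/mol at B3LYP-D3(BJ)/def2-TZVP, 17.9 kcal/mol at ωB97X-D/def2-TZVP and 20.4 kcal/mol at M06-2X/def2-TZVP. The blind forecast of 28.0 kcal/mol for the barrier in free energy (low modes after Grimme, 1 atm) above the minimum at the reactant end of the path at M06-2X/def2-TZVP//B3LYP-D3(BJ)/def2-SVP in the gas phase came out 7.6 kcal/mol too high.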